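Student: How far is the barrier of this step corrected, and what margin do I keep on a further step?

Tutor: Read the groups at the reacting atoms off this drawing: `Cl[C:9]([CH:7]=[CH2:4])=[CH2:1].C[C:8]([N+](=O)[O-])=[CH2:5]>>C[C@@:8]1([N+](=O)[O-])[CH2:1][C:9](Cl)=[CH:7][CH2:4][CH2:5]1`. As drawn, from left to right, this step is a Diels-Alder reaction. The diene `[CH2:4]=[CH:7][C:9](=[CH2:1])Cl` carries a chlorine on C9, an inner carbon joined to the methylene end C1. Its other inner carbon, C7, bears a hydrogen, and C4 is the second methylene end. The dienophile `[CH2:5]=[C:8](C)[N+](=O)[O-]` has a methyl group and a nitro group on C8, and C5 is its methylene end. Two new bonds arise: C4-C5 forms between the two methylene ends, and C1-C8 forms at the carbon with the nitro group. C7-C9 rises to a double bond. C4-C7 drops to a single bond, C9-C1 drops to a single bond, and C5-C8 drops to a single bond. At the saddle point the reacting atoms form a ring of six atoms, endo with the nitro group as the reference group. In the product `C[C@:8]1([N+](=O)[O-])[CH2:5][CH2:4][CH:7]=[C:9](Cl)[CH2:1]1` a six-membered ring is new, C8 is a ring carbon bearing the methyl group and the nitro group, and C1, C4 and C5 are ring methylene carbons.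

One level throughout, B3LYP-D3(BJ)/def2-SVP, gas phase, geometries and harmonic frequencies included; in this class two molecules meet at the saddle point; each barrier is taken from the separated molecules. The zero-point energy is the vibrational energy left at absolute zero; the saddle point's share less the starting point's is added to the electronic barrier. This step's barrier: 11.5 kcal/mol in electronic energy, 13.2 kcal/mol with zero-point energy; the correction is +1.7 kcal/mol. Four in five of 3,922 counted steps of the class show a correction from +1.3 kcal/mol to +2.1 kcal/mol, median +1.7 kcal/mol; this step's correction lies inside that range. An estimate for a further step of the class: its electronic barrier and 1.7 kcal/mol on top, give or take 0.4 kcal/mol; at least four counted steps in five bear that out. Checked on this step itself: 13.2 kcal/mol from the rule, 13.2 kcal/mol from the calculation, a distance of 0.0 kcal/mol, inside the margin. On the same geometries the more reliable ωB97M-V/def2-TZVP gives this step an electronic barrier of 18.6 kcal/mol.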